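Exam question: what is the barrier of the step `C(COc1c[n:5]cc(c1)C(OC)=O)#Cc1cccc(n1)C.[CH3:7][Br:3]>>COC(c1c[n+:5](cc(OCC#Cc2nc(ccc2)C)c1)[CH3:7])=O.[Br-:3]`, and how many numbers can one saddle point carry?

In the substrate, N5 is a ring nitrogen with no substituent, and each of its two ring neighbours bears a hydrogen. The ester group and the ether oxygen each sit on a ring carbon two bonds away from N5, one on either side. In the bromomethane, C7 bears three hydrogens and Br3. In the product, N5 bears C7 and a formal positive charge, and Br3 is an anion. The second ring nitrogen of the substrate is the same on both sides. N5-C7 forms and C7-Br3 breaks. The change drawn is a halide displacement at carbon by a pyridine-type ring nitrogen.

How high is the saddle point? What becomes of that height when the kind of energy changes, and when the count begins somewhere else?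

For the answer, energies are gas-phase electronic energy, measured from the isolated molecules, where nothing else is named. The origin of the coordinates and energies is OrbMol v2, which is a neural network potential. This step has a barrier of 21.7 kcal/mol above the separated molecules, in electronic energy. A single initial conformer lies behind the barrier.

Now the kind of energy. In the treatment of low modes after Grimme, each vibration's entropy lies between that of a harmonic oscillator and that of a free rotor, the softer vibrations closer to the rotor, while zero-point energy and enthalpy stay harmonic. Free energy (298 K and 1 atm, Grimme's treatment of low modes) in place of electronic energy raises the barrier counted from the isolated molecules by 13.8 kcal/mol. The step then has a barrier of 35.5 kcal/mol above the separate molecules, in free energy.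

Separate molecules, or the pair that the two partners form: which is the zero? The same saddle point also carries a barrier of 28.5 kcal/mol above the complex of the two partners, in electronic energy. From the complex of both partners the electronic barrier is 6.8 kcal/mol higher than from the separated molecules. The free-energy counterpart is a barrier of 30.8 kcal/mol above the complex of both partners, in free energy. The potential approximates ωB97M-V in def2-TZVPD.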